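The forecaster saw the drawn structures, the bonds that change, the level, the medium and the question; it saw no number of the calculation. The reaction as drawn is `C1N=[C:9]([CH3:1])[CH:5]1[N:7]=[CH2:6]>>C(N=[C:9]=[CH2:1])/[CH:5]=[N:7]/[CH3:6]`.

The reactant `[CH2:6]=[N:7][CH:5]1CN=[C:9]1[CH3:1]` holds a four-membered ring made of C5, C9, the ring nitrogen and a ring methylene carbon, with a double bond from C9 to that nitrogen. C9 bears the methyl carbon C1, and H1 is one of the three hydrogens on C1. C5 bears N7, and N7 is doubly bonded to the methylene end C6. Reading along the chain from the hydrogen, one passes H1, C1, C9, C5, N7 and C6.

The product `[CH2:1]=[C:9]=NC/[CH:5]=[N:7]/[CH3:6]` is an open chain. C1 now has two hydrogens and C6 has three. C5 keeps its one hydrogen, and C5 and C9 are linked through the former ring methylene carbon and the nitrogen. C9 stands between two double bonds, one to C1 and one to the nitrogen.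

In this step C6-H1 forms, while C1-H1 and C5-C9 break. C1-C9 rises to a double bond, C5-N7 rises to a double bond, and C6-N7 drops to a single bond. At the transition state the reacting atoms form a ring of six atoms.

From the structures, two features should make the barrier lower than for an open-chain fragmentation of this type. The forecaster reasoned that breaking C5-C9 would open the four-membered ring, and that this relief should be felt already at the transition state. It also argued that an imine carbon should be a helpful hydrogen acceptor, since the N7 to C6 bond should take up electron density and polarize the transfer. The forecaster therefore expected a barrier below those of open-chain cases. It expected C1-H1 to be stretched and C6-H1 to be still long, with the forming bond the longer of the two. The hydrogen should sit roughly midway between C1 and C6, and the forecaster concluded that the transition state would be central.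

The energies come next. Barriers are counted from the minimum at the reactant end of the path; unless something else is named they are given in electronic energy, in the gas phase, at M06-2X/def2-TZVP//B3LYP-D3(BJ)/def2-SVP. For the overall change the calculation arrives at a reaction energy of 1.6 kcal/mol in electronic energy between the minima at the two ends of the path at M06-2X/def2-TZVP//B3LYP-D3(BJ)/def2-SVP in the gas phase. The step itself comes out with a barrier of 57.1 kcal/mol in electronic energy above the minimum at the reactant end of the path at M06-2X/def2-TZVP//B3LYP-D3(BJ)/def2-SVP in the gas phase. The blind forecast of 30.0 kcal/mol for the barrier in electronic energy above the minimum at the reactant end of the path at M06-2X/def2-TZVP//B3LYP-D3(BJ)/def2-SVP in the gas phase was 27.1 kcal/mol too low.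

The hydrogen in transit is the next question. For the forming bond the optimised structures have a C6-H1 distance of 1.10 Å at the product end of the path and a C6-H1 distance of 1.36 Å at the transition state. The forecast of 1.45 Å for C6-H1 was 0.09 Å too long, which counts as a hit. On the side of the methyl carbon, the path starts with a C1-H1 distance of 1.10 Å at the reactant end of the path and has a C1-H1 distance of 1.48 Å at the transition state. The forecast of 1.36 Å for C1-H1 was 0.12 Å too short. Side by side, C6-H1 at the transition state, 1.36 Å, is shorter than C1-H1, 1.48 Å. The forecast that the forming bond would be the longer of the two does not hold. The ring bond has its own pair of distances, a C5-C9 distance of 1.52 Å at the reactant end of the path and a C5-C9 distance of 1.89 Å at the transition state.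

Distances give way to electron counts. The charges are IAO charges and the bond orders are of Wiberg's kind, in the IAO basis, at B3LYP-D3(BJ)/def2-SVP. The saddle point shows C6-H1 with a bond order of 0.51 at the transition state, C1-H1 with a bond order of 0.42 and C5-C9 with a bond order of 0.48. The bond order of C5-C9 at the transition state, 0.48, is larger than that of C1-H1, 0.42. The three bonds that stay bonds throughout appear as C1-C9 with a bond order of 1.39 at the transition state, C5-N7 with a bond order of 1.48 and C6-N7 with a bond order of 1.35.

The charges go atom by atom. The migrating hydrogen appears as H1 with a charge of 0.15 e at the reactant end of the path and H1 with a charge of 0.14 e at the transition state. For the carbon it departs from, the pair is C1 with a charge of -0.41 e at the reactant end of the path and C1 with a charge of -0.40 e at the transition state. The carbon that receives it appears as C6 with a charge of -0.10 e at the reactant end of the path and C6 with a charge of -0.23 e at the transition state. At the ends of the ring bond the calculation has C5 with a charge of -0.05 e at the reactant end of the path and C5 with a charge of -0.02 e at the transition state, and on the other end C9 with a charge of 0.18 e at the reactant end of the path and C9 with a charge of 0.18 e at the transition state.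

How far each bond has come can be put in percentages. C6-H1 stands at 53% of its change in bond order, and C1-H1 stands at 56% of its change in bond order. For the ring bond, C5-C9 stands at 51% of its change in bond order. On average the three forming and breaking bonds stand at 53% of their change in bond order. At the transition state, C1-H1 and C6-H1 are about equally far along. Along the path the bonds change in one stage. As for the place of the saddle point on the path, the blind forecast that the transition state would be central holds: the saddle point is central.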